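The bonds to make and to break can be read off the labelled reaction: `Clc1ccc(-c2c[c:1]([O:7][CH2:8][CH:6]=[CH2:9])[cH:2][cH:10][cH:4]2)cc1>>Clc1ccc(C2=C[C:1](=[O:7])[C@@H:2]([CH2:9][CH:6]=[CH2:8])[CH:10]=[CH:4]2)cc1`. The step drawn here, read from left to right, is a Claisen-type [3,3]-sigmatropic rearrangement of an allyl vinyl or allyl aryl ether, sulfide or amine.

The bond to make is C2-C9, and the bond to break is O7-C8. The starting ether has a benzene ring with two substituents. C1 carries O7, and O7 carries the allyl chain: a methylene carbon, C8, joined to C6, with C6 doubly bonded to the terminal methylene carbon, C9. The other substituent is a chlorophenyl group, with its chlorine para to the link between the two rings. That group sits on an unlabelled ring carbon meta to C1, and one further unlabelled ring carbon, bearing a hydrogen, stands between them. C2 is the ring carbon next to C1 on the other side, para to the chlorophenyl group, and it bears a hydrogen. Beyond C2 come C10 and C4, each bearing a hydrogen, and C4 is bonded to the carbon with the chlorophenyl group.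

Along the chain, C8-C6 rises to a double bond and C6-C9 drops to a single bond. In the ring, C1-O7 rises to a double bond, C2-C1 and C2-C10 each drop to a single bond, and C10-C4 rises to a double bond. At the saddle point six of the eight labelled atoms form a ring, a chair, and a bond that changes lies outside it. New in the product is a six-membered cyclohexadienone: C1 is a ketone carbon, and C2 is a tetrahedral ring carbon bearing its hydrogen and the allyl chain, now bound through C9, a stereocentre as drawn.

Both barriers are electronic energies in the gas phase, counted from the reactant at its lowest located minimum, on geometries from B3LYP-D3(BJ)/def2-SVP. 34.5 kcal/mol at B3LYP-D3(BJ)/def2-SVP, 40.3 kcal/mol at ωB97M-V/def2-TZVP: this step's barrier moves by +5.8 kcal/mol between the two. The class's own record, 2,091 steps computed alike: a median move of +6.1 kcal/mol, eight of ten from +4.8 kcal/mol to +7.6 kcal/mol: this step lies inside that span. What to allow for on a next step of this class computed alike: 1.5 kcal/mol around the barrier at B3LYP-D3(BJ)/def2-SVP with the class's median added, as in eight of ten or more of these steps. Held against this step: the sum, 40.6 kcal/mol, lies 0.3 kcal/mol from the barrier at ωB97M-V/def2-TZVP, 40.3 kcal/mol: inside the allowance.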